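In `C[c:6]1[c:7](O)[c:9](O)[nH][cH:5]1>>C[C:6]1=[C:7](O)[C:9]2(O)N[CH:5]12` the bond to make is C9-C5, and the bonds to rework are C9-C7, C7-C6 and C6-C5. The bonds that change in this step: a carbon-carbon bond forms, an aromatic carbon-carbon bond becomes a double bond, two aromatic carbon-carbon bonds become single bonds and two aromatic carbon-nitrogen bonds become single bonds; the members of its class, steps that start from one molecule, drawn from two public data sets and recomputed here, share this pattern. Of a structure only the changing bonds, and which of them have an atom in common, decide on membership; 9 non-hydrogen atoms is the largest member's size. The starting material is a pyrrole, a five-membered ring of C5, C6, C7, C9 and one nitrogen that carries a hydrogen. Going round the ring from the nitrogen, C5 bears a hydrogen, C6 the methyl group, C7 a hydroxyl group and C9 a second hydroxyl group, and C9 is bonded back to the nitrogen. C5 and C9 are the two ring carbons on either side of the nitrogen, and the starting material has no bond between them. C9-C5 forms as a new bond between these two carbons. C7-C6 rises to a double bond. C9-C7 drops to a single bond, and C6-C5 drops to a single bond as well. The product has two new rings that share C9-C5: a three-membered ring of C9, C5 and the nitrogen, and a four-membered ring of C9, C7, C6 and C5. C9 is now a saturated carbon that bears its hydroxyl group, the nitrogen, C7 and C5, while C5 bears its hydrogen, the nitrogen, C6 and C9. C6 with its methyl group and C7 with its hydroxyl group make up the double bond of the four-membered ring. Both barriers count from the minimum at the reactant end of the path, at B3LYP-D3(BJ)/def2-SVP, with geometries and harmonic frequencies of that level, as an ideal gas at 298.15 K and 1 atm; in this class one molecule passes through the saddle point. From electronic to Gibbs free energy a barrier adds three changes: zero-point energy, thermal enthalpy, and entropy times minus the temperature. In free energy the barrier of this step reads 91.6 kcal/mol, in electronic energy 93.4 kcal/mol: they differ by the correction, -1.8 kcal/mol. -1.8 kcal/mol is the median correction over 58 of the class's steps, and -2.8 kcal/mol to -0.9 kcal/mol holds four in five of them; the step told here lies inside that range. To estimate a further step of this class, take 1.8 kcal/mol off its electronic barrier and expect to be within 1.0 kcal/mol, as for at least four in five counted steps. Applied here the rule yields 91.6 kcal/mol, the calculation 91.6 kcal/mol; that leaves 0.0 kcal/mol, which is inside the margin.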